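Read the groups on the drawing: a dimethylamino group on a vinyl carbon in one molecule, an amino group and a hydroxyl group on the two carbons of an alkene in the other: `C=[CH:8][N:9](C)C.N/[CH:3]=[CH:2]\O>>C=[CH:8][C@@H:2](O)[C@@H:3](N)[N:9](C)C`. This step is classed by the bonds that change in it: a carbon-carbon bond forms, a carbon-nitrogen bond forms, a carbon-nitrogen bond breaks and a carbon-carbon double bond becomes a single bond; the other members are steps that start from two molecules, taken from a public data set and computed anew, that share this pattern. Membership goes by the changing bonds and by which of them share an atom, not by what else the molecules bear; the largest member has 10 non-hydrogen atoms. One molecule, `C=[CH:8][N:9](C)C`, is a vinyl group on nitrogen: N9 bears two methyl groups and is bonded to C8, the inner vinyl carbon, which carries one hydrogen and is double-bonded to a methylene end. The other molecule, `N/[CH:3]=[CH:2]\O`, is a two-carbon alkene with one heteroatom group on each carbon: C3 bears the amino group and one hydrogen, C2 bears the hydroxyl group and one hydrogen, and the two groups are drawn cis across the C2-C3 double bond. In this step C8-C2 forms, N9-C3 forms, N9-C8 breaks, and C2-C3 drops to a single bond. At the saddle point the reacting atoms C8, N9, C3 and C2 form a ring of four atoms. In the product, `C=[CH:8][C@@H:2](O)[C@@H:3](N)[N:9](C)C`, C2 now bears the hydroxyl group, the vinyl group and a hydrogen, and C3 bears the amino group, the dimethylamino group and a hydrogen; both carbons are drawn as stereocentres. Measured from the separated molecules, the two barriers share one level, B3LYP-D3(BJ)/def2-SVP in the gas phase, which also gave geometries and harmonic frequencies; in this class two molecules meet at the saddle point. No vibration is ever at rest; what all of them keep at absolute zero is the zero-point energy, and its change enters the barrier. In electronic energy the barrier is 50.8 kcal/mol, with zero-point energy 50.7 kcal/mol: this step's correction comes to -0.1 kcal/mol. In the 210 steps counted for this class the median correction is +1.1 kcal/mol, four in five from +0.3 kcal/mol to +1.9 kcal/mol; this step's correction lies under that range. For a further step of the class: its electronic barrier plus 1.1 kcal/mol, margin 0.8 kcal/mol: enough in at least four of five counted steps. On this step the rule predicts 51.9 kcal/mol, the calculation finds 50.7 kcal/mol, 1.2 kcal/mol away, outside the margin.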